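Reading the drawing first, `O=[C:2]=[CH:1]Cl.CC(C)(C)[CH:4]=[O:6]>>CC(C)(C)[C@@H:4]1[C@H:1](Cl)[C:2](=O)[O:6]1`: chlorine and one hydrogen sit on C1, the end carbon of the ketene, and C2 next to it carries the ketene oxygen. On the other partner, a tert-butyl group and one hydrogen sit on C4, the aldehyde carbon, which is double-bonded to O6. Two bonds form: C1-C4 and C2-O6. C1-C2 drops to a single bond and C4-O6 drops to a single bond.

The step drawn here, read from left to right, is a [2+2] cycloaddition of a ketene with a carbonyl compound to a beta-lactone.

From the structures alone, one would expect O6 to reach C2 while C1-C4 is still lagging. The forecaster reasoned that the aldehyde oxygen was only a weak nucleophile and that the ketene had to bend at C2, and it thought both would cost energy. Chlorine on C1 should make C2 more electrophilic and should pull the barrier down. The tert-butyl group should help carry positive charge at C4, but it should also cost energy when C1 and C4 come together. The forecaster judged that these effects would balance out.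

For the reaction energy, the forecaster reasoned that trading two pi bonds for two sigma bonds should release a lot of energy. It expected the small ring to hand part of that back. It concluded that the product would lie clearly below the reactants, though by a moderated amount.

So how high is the climb? Convention for these notes: energies are given in electronic energy at ωB97M-V/def2-TZVP//B3LYP-D3(BJ)/def2-SVP in the gas phase, unless something else is named, and a barrier is counted from the separated molecules. The calculation finds a barrier of 17.9 kcal/mol in electronic energy above the separated molecules at ωB97M-V/def2-TZVP//B3LYP-D3(BJ)/def2-SVP in the gas phase.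

The blind forecast of 28.0 kcal/mol for the barrier in electronic energy above the separated molecules at ωB97M-V/def2-TZVP//B3LYP-D3(BJ)/def2-SVP in the gas phase came out 10.1 kcal/mol too high.

Same saddle point, other levels: what does each one give?

With the saddle point and the minima on both sides kept as optimised at B3LYP-D3(BJ)/def2-SVP, the barrier in electronic energy above the separated molecules in the gas phase comes to 14.2 kcal/mol at B3LYP-D3(BJ)/def2-SVP, 18.8 kcal/mol at M06-2X/def2-TZVP, 14.3 kcal/mol at PBE0-D3(BJ)/def2-TZVP, 19.7 kcal/mol at ωB97X-D/6-311+G(d,p) and 17.9 kcal/mol at ωB97M-V/def2-TZVP.

Each can also be set against the level that supplied the geometry. Taking the first of these shifts, in electronic energy in the gas phase, the change from B3LYP-D3(BJ)/def2-SVP to M06-2X/def2-TZVP//B3LYP-D3(BJ)/def2-SVP raises the barrier, counted from the separated molecules, by 4.6 kcal/mol. Next, in electronic energy in the gas phase, the change from B3LYP-D3(BJ)/def2-SVP to ωB97X-D/6-311+G(d,p)//B3LYP-D3(BJ)/def2-SVP raises the barrier, counted from the separated molecules, by 5.5 kcal/mol. Last, in electronic energy in the gas phase, the change from B3LYP-D3(BJ)/def2-SVP to PBE0-D3(BJ)/def2-TZVP//B3LYP-D3(BJ)/def2-SVP moves the barrier, counted from the separated molecules, by 0.1 kcal/mol, which counts as about the same.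

Past the barrier, the step ends in the closed ring of `CC(C)(C)[C@H]1OC(=O)[C@H]1Cl`. For this product the step has a reaction energy in electronic energy between the separate, relaxed molecules of the two sides at ωB97M-V/def2-TZVP//B3LYP-D3(BJ)/def2-SVP in the gas phase that comes to -36.2 kcal/mol.

The blind forecast of -24.0 kcal/mol for the reaction energy in electronic energy between the separate, relaxed molecules of the two sides at ωB97M-V/def2-TZVP//B3LYP-D3(BJ)/def2-SVP in the gas phase came out 12.2 kcal/mol too high.

Also worth writing down is a reaction energy in electronic energy between the minima at the two ends of the path at ωB97M-V/def2-TZVP//B3LYP-D3(BJ)/def2-SVP in the gas phase that comes to -32.0 kcal/mol. Its companion for the geometry's own method is a reaction energy in electronic energy between the minima at the two ends of the path at B3LYP-D3(BJ)/def2-SVP in the gas phase that comes to -30.5 kcal/mol.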